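Which groups sit on or next to the reacting atoms of this step, `COC(=O)c1ccc([C:11]2=[CH:1][CH2:4][CH:8]=[CH:10][CH2:5]2)cc1>>COC(=O)c1ccc(-[c:11]2[cH:1][cH:4][cH:8][cH:10][cH:5]2)cc1.[H][H]`? As drawn, from left to right, this step is a loss of dihydrogen from a cyclohexa-1,4-diene to an arene. You find the reacting atoms by looking for the hydrogens that leave: H4 on C4 and H5 on C5. C4 and C5 are the two methylene carbons of the six-membered ring, each carrying one further hydrogen, and they stand three ring bonds apart, whichever way round you count. What flanks them? C4 has the alkene carbons C1 and C8 as neighbours, and C5 has the alkene carbons C10 and C11. C1, C8 and C10 each carry one hydrogen. C11 carries a benzene ring instead, and that benzene ring bears a methyl ester group para to the link. What changes? C4-H4 breaks, C5-H5 breaks, and H4-H5 forms, which gives the dihydrogen `[H][H]`. And the carbon-carbon bonds of the ring? In the reactant, C1-C11 and C10-C8 are drawn double, while C4-C1, C4-C8, C11-C5 and C5-C10 are drawn single. In the product `COC(=O)c1ccc(-[c:11]2[cH:1][cH:4][cH:8][cH:10][cH:5]2)cc1`, each of these is a bond of a new benzene ring, joined at C11 to the ring with the ester group. C4 and C5 each end with one hydrogen.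

The geometries are those optimised in the gas phase, and a solvent model enters by single-point energies on them; a barrier is counted from the reactant at its lowest located minimum; one level serves throughout, B3LYP-D3(BJ)/def2-SVP, and the energies are electronic. The barrier of this step is 46.2 kcal/mol in the gas phase, 45.9 kcal/mol in a conductor-like polarizable continuum model of acetonitrile: a change of -0.3 kcal/mol. With 117 steps of this class counted, the barrier shifts by a median of -0.3 kcal/mol, in eight of ten steps by -0.5 kcal/mol to -0.1 kcal/mol; this step is one of the counted; it lies within that span. If a further step of this class is in question, the class's rule gives that step's barrier in the conductor-like model of acetonitrile as the one in the gas phase less 0.3 kcal/mol; the margin that goes with the estimate is 0.2 kcal/mol, the span's greatest distance from the median; no error of a continuum model is in that margin, only the spread of the shift; at 0.2 kcal/mol the margin is over half of the median's 0.3 kcal/mol: the rule says which way the barrier shifts rather than how far. Put to this step, the rule gives 46.2 kcal/mol less 0.3 kcal/mol, or 45.9 kcal/mol: to the tenth the barrier computed in the conductor-like model of acetonitrile; the barrier in the gas phase, left as it is, lies 0.3 kcal/mol from the value computed in the conductor-like model of acetonitrile.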